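`COC(=O)[c:5]1[n:6][n:3][cH:7][n:2][n:4]1.CC(C)(C)[C:1]#[CH:11]`

The ester group sits on C5 and a lone hydrogen on C7, with two nitrogens between them on either side. The ring holding them has six atoms, four of them nitrogen. On the alkyne, C1 bears the tert-butyl group and C11 bears a hydrogen. The reaction as drawn is `COC(=O)[c:5]1[n:6][n:3][cH:7][n:2][n:4]1.CC(C)(C)[C:1]#[CH:11]>>COC(=O)[C@:5]12[N:6]=[N:3][C@H:7]([N:2]=[N:4]1)[C:1](C(C)(C)C)=[CH:11]2`. Two bonds form, C5-C11 and C7-C1, the C1-C11 triple bond becomes a double bond, and the product shows N6-N3 and N4-N2 as double bonds. As drawn, from left to right, this step is a Diels-Alder reaction of an azine with an alkyne.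

What should the structures lead one to expect? The forecaster reasoned that the ester group would withdraw electron density from the ring and so help the step. It expected the alkyne to work against this, with a tert-butyl group that would donate only weakly and a linear carbon that would have to bend. It expected a barrier that balanced these two effects. For the whole step the forecaster reasoned that the ring would give up only a weak stabilisation and that one alkyne bond would be traded for two new carbon-carbon single bonds. The forecaster judged that the two azo groups of the bicyclic product would temper the gain.

How high is the climb? Here energies are given in electronic energy at ωB97M-V/def2-TZVP//B3LYP-D3(BJ)/def2-SVP in the gas phase and a barrier is counted from the separated molecules, unless something else is named. The calculation finds a 14.1 kcal/mol barrier at ωB97M-V/def2-TZVP//B3LYP-D3(BJ)/def2-SVP in the gas phase, in electronic energy, above the separated molecules. The blind forecast of 20.0 kcal/mol for the barrier in electronic energy above the separated molecules at ωB97M-V/def2-TZVP//B3LYP-D3(BJ)/def2-SVP in the gas phase lies 5.9 kcal/mol over the calculated value.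

From where else can the count begin? The other zero is the complex of the two partners at the reactant end of the path. From that minimum the climb comes out as a 20.4 kcal/mol barrier at ωB97M-V/def2-TZVP//B3LYP-D3(BJ)/def2-SVP in the gas phase, in electronic energy, above the complex of the two partners. As for the space between the two zeros, counted from the complex of the two partners the barrier in electronic energy at B3LYP-D3(BJ)/def2-SVP in the gas phase is 8.4 kcal/mol higher than counted from the separated molecules. One caution: in a basis of this size each partner borrows the other's basis functions once the two are close, which lowers the complex and the transition state by a few kcal/mol against the separated molecules (basis-set superposition).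

The next question is the method. The structures stay fixed while the treatment of their energy changes. Level after level on the same structures (the saddle point and the minima on both sides, from B3LYP-D3(BJ)/def2-SVP), the barrier in electronic energy above the separated molecules in the gas phase reads 9.9 kcal/mol at B3LYP-D3(BJ)/def2-SVP, 8.5 kcal/mol at B3LYP-D3(BJ)/6-31G(d), 13.6 kcal/mol at ωB97X-D/def2-SVP, 16.5 kcal/mol at ωB97X-D/def2-TZVP and 14.1 kcal/mol at ωB97M-V/def2-TZVP. Taking the geometry's own level as the reference, going from B3LYP-D3(BJ)/def2-SVP to B3LYP-D3(BJ)/6-31G(d)//B3LYP-D3(BJ)/def2-SVP, in electronic energy in the gas phase, lowers the barrier, counted from the separated molecules, by 1.4 kcal/mol. In the same comparison, going from B3LYP-D3(BJ)/def2-SVP to ωB97X-D/def2-SVP//B3LYP-D3(BJ)/def2-SVP, in electronic energy in the gas phase, raises the barrier, counted from the separated molecules, by 3.7 kcal/mol. Likewise, going from B3LYP-D3(BJ)/def2-SVP to ωB97X-D/def2-TZVP//B3LYP-D3(BJ)/def2-SVP, in electronic energy in the gas phase, raises the barrier, counted from the separated molecules, by 6.6 kcal/mol.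

A continuum around the molecules comes last. At B3LYP-D3(BJ)/def2-SVP, in electronic energy, a conductor-like polarizable continuum model of toluene in place of the gas phase raises the barrier, counted from the separated molecules, by 2.0 kcal/mol, and at B3LYP-D3(BJ)/def2-SVP, in electronic energy, the SMD (solvation model based on density) continuum model of toluene in place of the gas phase raises the barrier, counted from the separated molecules, by 4.9 kcal/mol. For the second medium, at B3LYP-D3(BJ)/def2-SVP, in electronic energy, a conductor-like polarizable continuum model of acetonitrile in place of the gas phase raises the barrier, counted from the separated molecules, by 3.5 kcal/mol, and at B3LYP-D3(BJ)/def2-SVP, in electronic energy, the SMD (solvation model based on density) continuum model of acetonitrile in place of the gas phase raises the barrier, counted from the separated molecules, by 5.8 kcal/mol.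

Where does the step lead? The path ends with a reaction energy of -39.0 kcal/mol at ωB97M-V/def2-TZVP//B3LYP-D3(BJ)/def2-SVP in the gas phase, in electronic energy, between the minima at the two ends of the path. The separated molecules give a reaction energy of -45.3 kcal/mol at ωB97M-V/def2-TZVP//B3LYP-D3(BJ)/def2-SVP in the gas phase, in electronic energy, between the separate, relaxed molecules of the two sides. The blind forecast of -21.0 kcal/mol for the reaction energy in electronic energy between the separate, relaxed molecules of the two sides at ωB97M-V/def2-TZVP//B3LYP-D3(BJ)/def2-SVP in the gas phase lies 24.3 kcal/mol over the calculated value.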